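`C[N:1]1[C:9](=[O:8])[C:6](=[O:2])[CH:3]=[C:5]1c1ncco1`

A: Start with the ring as drawn. C9 carries O8 and stands between C6 and N1. N1 bears a methyl group, C6 carries O2, and C5 bears the oxazole ring. C3 joins C5 to C6 and closes the five-membered ring.

B: What does the drawing turn into?

A: The step as drawn is `C[N:1]1[C:9](=[O:8])[C:6](=[O:2])[CH:3]=[C:5]1c1ncco1>>C/[N:1]=[C:5](\c1ncco1)[CH:3]=[C:6]=[O:2].[C-:9]#[O+:8]`.

The step drawn here, read from left to right, is a loss of carbon monoxide from a pyrrole-2,3-dione to an imidoylketene.

B: Which bonds go?

A: N1-C9 and C9-C6 break, so C9 leaves with O8. In the open chain, N1-C5 rises to a double bond, C3-C5 drops to a single bond and C6-C3 rises to a double bond, while in the departing carbon monoxide C9-O8 rises to a triple bond.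

B: What would one expect from the structures alone?

A: The forecaster reasoned that the link between the two carbonyl carbons C9 and C6 would be weak. It thought that donation from the nitrogen lone pair would strengthen the amide bond N1-C9. The forecaster expected C9-C6 to stretch and break first with N1-C9 lingering. It expected a path in two stages through a single transition state. The forecaster pictured that transition state as central. It guessed a height for the barrier as well.

B: Then on to the calculation. What are its terms?

A: Unless something else is named, an energy here is an electronic energy at B3LYP-D3(BJ)/def2-SVP in the gas phase, and a barrier is counted from the minimum at the reactant end of the path. By bond order is meant the Wiberg bond order in the IAO basis.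

B: Where do N1-C9 and C9-C6 stand near the start of the stretch?

A: At 3% of the stretch of the path in which the bonds change the electronic energy at B3LYP-D3(BJ)/def2-SVP in the gas phase is 8.6 kcal/mol above the minimum at the reactant end of the path, with N1-C9 at 1.42 Å (bond order 1.08), C9-C6 at 1.73 Å (0.77).

B: Do these two bonds change in one movement or in two?

A: The blind forecast that the path would run in two stages does not hold: along the path the bonds change in one stage.

B: And the sequence of N1-C9 and C9-C6?

A: The forecast that C9-C6 would change before N1-C9 along the path has the numbers leaning its way: they put C9-C6 ahead, though not by enough on every measure for a firm call.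

B: Where does the transition state lie?

A: The transition state comes at 57% of the stretch of the path in which the bonds change. Concerning its character, the blind forecast that the transition state would be central does not hold: the two breaking bonds have made 74% of their change in bond order at the transition state, on average: by that measure (under 40% early, over 60% late) it is late; where it lies on the way, in per cent of the stretch, is another measure.

B: How high is it?

A: The calculation finds a barrier in electronic energy above the minimum at the reactant end of the path at ωB97M-V/def2-TZVP//B3LYP-D3(BJ)/def2-SVP in the gas phase that comes to 43.5 kcal/mol. Beside it stands a barrier in electronic energy above the minimum at the reactant end of the path at B3LYP-D3(BJ)/def2-SVP in the gas phase that comes to 45.5 kcal/mol. The blind forecast of 38.0 kcal/mol for the barrier in electronic energy above the minimum at the reactant end of the path at B3LYP-D3(BJ)/def2-SVP in the gas phase lies 7.5 kcal/mol under the calculated value.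

B: And further along the stretch, where are N1-C9 and C9-C6?

A: At 75% of the stretch of the path in which the bonds change the electronic energy at B3LYP-D3(BJ)/def2-SVP in the gas phase is 44.1 kcal/mol above the minimum at the reactant end of the path, with N1-C9 at 2.27 Å (bond order 0.20), C9-C6 at 2.55 Å (0.09). At 75% of that stretch the path is not yet at its end: the energy there lies 5.9 kcal/mol above the minimum at the product end of the path. The step has a reaction energy in electronic energy between the minima at the two ends of the path at B3LYP-D3(BJ)/def2-SVP in the gas phase that comes to 38.2 kcal/mol. B3LYP-D3(BJ)/def2-SVP puts this step's reaction energy too high: on the same geometries ωB97M-V/def2-TZVP gives +29.1 kcal/mol.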